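Student: Which bonds have to be made and broken in `C[C:10]1=[C:2]([N+](=O)[O-])[C:7](=[O:4])[C:6](=[O:5])[N:1]1C>>C/[C:10]([C:2]([N+](=O)[O-])=[C:7]=[O:4])=[N:1]\C.[C-:6]#[O+:5]`?

Tutor: Two bonds have to break, N1-C6 and C6-C7. The step drawn here, read from left to right, is a loss of carbon monoxide from a pyrrole-2,3-dione to an imidoylketene. Start with the reactant, a five-membered ring of N1, C10, C2, C7 and C6. N1 and C10 each carry a methyl group, and C2 carries the nitro group. C10 and C2 share the double bond of the ring. C7 bears the ketone oxygen O4, while C6 bears O5 and forms an amide carbonyl group with N1. As for the bonds to be made, each one is a multiple bond between atoms already linked in the reactant. C6 departs with O5 as carbon monoxide, and C6-O5 rises to a triple bond. The open chain of the other product runs from N1 through C10 and C2 to C7. In that chain, N1-C10 rises to a double bond and C2-C10 drops to a single bond. C7-C2 rises to a double bond, which completes the ketene unit, with the nitro group on C2.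

All barriers rest on electronic energies from B3LYP-D3(BJ)/def2-SVP; barriers are heights above the reactant at its lowest located minimum; every structure stays as optimised in the gas phase; a solvent model changes the energy alone. This step has a barrier of 55.9 kcal/mol in a conductor-like polarizable continuum model of acetonitrile and one of 57.8 kcal/mol in the SMD (solvation model based on density) continuum model of acetonitrile; that makes a shift of +1.9 kcal/mol. Looking at all 245 counted steps of this class, eight of ten shifts lie from +1.3 kcal/mol to +1.9 kcal/mol, around a median of +1.6 kcal/mol; this step belongs to those counted and lies at the upper edge of that span. Where a further step of this class comes in, the class's rule gives that step's barrier in the SMD model of acetonitrile as the one in the conductor-like model of acetonitrile plus 1.6 kcal/mol, the margin being 0.3 kcal/mol, the span's greatest distance from the median; the margin takes up the spread of the shift: how near a continuum model comes to a real solvent is another matter. Taking this step as the case, 55.9 kcal/mol plus 1.6 kcal/mol is 57.5 kcal/mol, beside 57.8 kcal/mol computed in the SMD model of acetonitrile; the gap, 0.3 kcal/mol, lies inside the margin; had nothing been added, 1.9 kcal/mol would lie between the two.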